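Let us start with what is drawn on the board. In `CO/[CH:3]=[CH:2]/[CH:9]=[O:5]` we see a methoxy group on C3, then C2, then C9, the carbonyl carbon that carries O5. In `Clc1ccc([CH:1]=[CH2:8])cc1` the chlorophenyl ring sits on C1, and C8 is the methylene end of the same alkene. Across the arrow we draw `CO[C@H:3]1[CH:2]=[CH:9][O:5][CH2:8][C@@H:1]1c1ccc(Cl)cc1`. As drawn, from left to right, this step is a hetero-Diels-Alder reaction of a heterodiene with an alkene.

Two bonds form, C3-C1 and O5-C8. C2-C9 rises to a double bond. C3-C2 drops to a single bond, C9-O5 drops to a single bond, and so does C1-C8. We follow the exo path.

From these structures the forecaster mistakenly expected the methoxy group to make C3 the nucleophilic end of the heterodiene, though C3, the β carbon of an enal, is the electrophilic end. On that mistaken premise the forecaster reasoned that O5 would accept electron density from the alkene at C8. It argued that the aryl group should stabilise positive character on C1 and should leave C8 the nucleophilic end of the alkene. Pairing C8 with O5 should then give the leading interaction, so O5-C8 would change before C3-C1. The forecaster expected a path in one stage through a single saddle, with no intermediate. The forecaster thought that neutral partners would lack strong activation, so the barrier should be moderate to high. It expected a transition state central in position. The forecaster reasoned that the forming bonds would be partly developed, and that the conjugation of the heterodiene would be only partly lost.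

Let us walk the path from the reactant end. Here the level is B3LYP-D3(BJ)/def2-SVP in the gas phase, energies are told in electronic energy and a barrier is measured from the complex of the two partners, save where something else is named. By bond order is meant the Wiberg bond order in the IAO basis.

The bonds to watch are C3-C1 and O5-C8. The point at 51% of the stretch of the path in which the bonds change has an electronic energy at B3LYP-D3(BJ)/def2-SVP in the gas phase of 31.1 kcal/mol above the complex of the two partners, with 2.21 Å for C3-C1 (bond order 0.33), 1.90 Å for O5-C8 (0.43). Where on this stretch does the transition state lie? The transition state lies at 55% of the stretch of the path in which the bonds change. How high is that saddle? The calculation finds a barrier of 34.3 kcal/mol at ωB97M-V/def2-TZVP//B3LYP-D3(BJ)/def2-SVP in the gas phase, in electronic energy, above the complex of the two partners. Beside it stands a barrier of 31.4 kcal/mol at B3LYP-D3(BJ)/def2-SVP in the gas phase, in electronic energy, above the complex of the two partners. The blind forecast of 22.0 kcal/mol for the barrier in electronic energy above the complex of the two partners at B3LYP-D3(BJ)/def2-SVP in the gas phase lies 9.4 kcal/mol under the calculated value. The blind forecast that the transition state would be central holds: the two forming bonds have made 47% of their change in bond order at the transition state, on average: by that measure (under 40% early, over 60% late) it is central; where it lies on the way, in per cent of the stretch, is another measure.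

Do the two forming bonds change together or one after the other? The blind forecast that O5-C8 would change before C3-C1 along the path has the numbers leaning in its favour: they put O5-C8 ahead, though not by enough on every measure for a firm call. As for the shape of the whole profile, the forecast that the path would run in one stage holds: along the path the bonds change in one stage.

We read C3-C1 and O5-C8 once more, now on the other side of the saddle. The point at 95% of the stretch of the path in which the bonds change has an electronic energy at B3LYP-D3(BJ)/def2-SVP in the gas phase of 8.3 kcal/mol above the complex of the two partners, with 1.74 Å for C3-C1 (bond order 0.85), 1.48 Å for O5-C8 (0.91). From the point at 95% of that stretch the energy has 17.3 kcal/mol yet to fall to the minimum at the product end of the path. For the step as a whole, the calculation gives a reaction energy of -9.0 kcal/mol at B3LYP-D3(BJ)/def2-SVP in the gas phase, in electronic energy, between the minima at the two ends of the path.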